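I start from `O=[S:6]1CCC1.O=[N+]([O-])c1ccc([C:4](=[O:8])[O:1][OH:7])cc1>>O=[S:6]1(=[O:7])CCC1.O=[N+]([O-])c1ccc([C:4]([OH:8])=[O:1])cc1` and list the bonds: S6-O7 and H7-O8 form, O7-H7 and O7-O1 break. As drawn, from left to right, this step is an oxidation of a sulfoxide to a sulfone by a peracid. The barrier is computed for the neutral sulfoxide and the neutral peracid in the gas phase, so it gives no rate, and this step alone does not show how a sulfoxide compares with its sulfide. Partner A is `O=[S:6]1CCC1`, which bears S6, and partner B is `[O:8]=[C:4]([O:1][OH:7])c1ccc([N+](=O)[O-])cc1`, which bears O1, H7, C4, O7 and O8.

Now the atoms. The ring of partner A has four atoms, three of them carbon. S6 holds one oxygen already, and O7 becomes the second. In partner B, C4 stands on the benzene ring, with a nitro group on the opposite ring carbon. C4 carries O8 by a double bond and O1 by a single bond. O1 is joined to O7, and O7 holds H7. O7 moves to S6, and H7 moves to O8. C4-O8 drops to a single bond, and O1-C4 rises to a double bond.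

I put my questions down. Which of these bonds moves first? Does H7 travel with O7 or on its own time? Which partner hands over electrons? What does it cost to bend each one into shape?

I go to the saddle point. There I find S6-O7 at 2.14 Å and H7-O8 at 1.70 Å and O7-H7 at 1.00 Å and O7-O1 at 1.78 Å at the transition state. For comparison I take O7-O1 measuring 1.42 Å at the reactant end of the path.

How far has each bond come? Charges are IAO charges and bond orders are Wiberg bond orders in the IAO basis, at B3LYP-D3(BJ)/def2-SVP. O7-O1 stands at 46% of its change in bond order at the transition state, and S6-O7 stands at 29% of its change in bond order. On the hydrogen side, O7-H7 stands at 4% of its change in bond order, and H7-O8 stands at 11% of its change in bond order. The four forming and breaking bonds have made 23% of their change in bond order on average, and this is an early transition state.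

Now the sequence. Along the path O7-O1 changes before S6-O7. And the hydrogen? Along the path H7-O8 and O7-H7 change together. How many stages are there? The path runs in one stage.

Next, the electrons. I compare the frontier orbitals. The gap from the HOMO of partner B to the LUMO of partner A at B3LYP-D3(BJ)/def2-SVP, 8.4 eV, is larger than the gap from the HOMO of partner A to the LUMO of partner B at B3LYP-D3(BJ)/def2-SVP, 2.9 eV. Then I follow the charge: partner A has given up 0.41 e of charge at the transition state. On the sulfur I see a charge of 1.01 e on S6 at the reactant end of the path and a charge of 1.23 e on S6 at the transition state.

Now the cost of bending. Here the level is ωB97M-V/def2-TZVP//B3LYP-D3(BJ)/def2-SVP in the gas phase, energies are told in electronic energy and a barrier is measured from the complex of the two partners, save where something else is named. The electronic distortion energy of partner B at B3LYP-D3(BJ)/def2-SVP in the gas phase, 22.3 kcal/mol, is larger than that of partner A, 1.5 kcal/mol. Against that stands an electronic interaction energy of -19.8 kcal/mol between the two distorted partners at the transition state at B3LYP-D3(BJ)/def2-SVP in the gas phase.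

How high is the climb? The climb comes out as a 20.4 kcal/mol barrier at ωB97M-V/def2-TZVP//B3LYP-D3(BJ)/def2-SVP in the gas phase, in electronic energy, above the complex of the two partners. Where does the step end? I arrive at a reaction energy of -79.5 kcal/mol at ωB97M-V/def2-TZVP//B3LYP-D3(BJ)/def2-SVP in the gas phase, in electronic energy, between the minima at the two ends of the path.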